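`C/[N:3]=[N+:6](\C)[N-:8]c1ccc(Br)cc1.FC(F)(F)[C:7]#[CH:2]`

The ring of reacting atoms at the saddle point has five members: N3, N6 and N8 from one molecule, C7 and C2 from the other. Which molecules bring them? The reaction as drawn is `C/[N:3]=[N+:6](\C)[N-:8]c1ccc(Br)cc1.FC(F)(F)[C:7]#[CH:2]>>C[N:3]1[N:6](C)[N:8](c2ccc(Br)cc2)[C:7](C(F)(F)F)=[CH:2]1`. As drawn, from left to right, this step is a 1,3-dipolar cycloaddition of an azimine to an alkyne.

What does the azimine bring to the ring? It brings a chain of three nitrogen atoms, running N3, N6, N8. N3 carries a methyl group and is drawn with a double bond to N6. N6 carries a second methyl group and a formal positive charge. N8 carries a formal negative charge and a phenyl ring, with a bromine atom para to N8. Each of the three nitrogen atoms therefore bears one carbon substituent: two methyl groups and one aryl ring.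

What does the alkyne bring? It brings a terminal triple bond between C2 and C7. C2 carries a hydrogen atom. C7 carries the trifluoromethyl group. These two groups are all that sits on the two carbon atoms beyond the triple bond itself.

Which atoms meet which? The two ends of the nitrogen chain take up the two ends of the triple bond. N3-C2 forms, and N8-C7 forms. The nitrogen with the methyl group thus comes to stand on the carbon with the hydrogen atom, and the nitrogen with the aryl ring on the carbon with the trifluoromethyl group. Two bonds form, and none breaks.

What becomes of the bonds already present? N3-N6 drops to a single bond. C2-C7 drops from a triple to a double bond. N6-N8 is drawn as a single bond on both sides of the arrow.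

What does the product look like? The three nitrogen atoms still stand in a row, and C7 and C2 close the ring between N8 and N3. Every nitrogen atom now has three single bonds, and the drawing shows no formal charge on any of them. Each substituent stays on the atom that carried it in the reactants: methyl groups on N3 and N6, the bromine-bearing aryl ring on N8, the trifluoromethyl group on C7, hydrogen on C2.

How far a bond has come means the share that it has made of its change in Wiberg bond order between the path's two ends; energies are electronic, at B3LYP-D3(BJ)/def2-SVP, in the gas phase, counted from the complex of the two partners. 16.1 kcal/mol is the barrier, -51.4 kcal/mol the reaction energy. At the saddle point N3-C2 measures 1.97 Å (bond order 0.43) and N8-C7 measures 2.36 Å (bond order 0.24). On the mean the two forming bonds have come 30% of their way at the saddle point; the 158 steps of its class computed alike show a median of 30%, eight of ten between 28% and 32%: this step lies inside that span. Up to a reaction energy of -51.5 kcal/mol, their median, these steps make up the more downhill half, with saddle points at a median of 29%; the other half at 30%: within a point of each other: in this class the two halves do not part; this step is of the less downhill half. Beside two other classes computed alike, from the most downhill on, each with its median reaction energy and the median of how far the bonds have come at its saddle points: this step's own class, 158 steps: -51.5 kcal/mol, 30%; 120 steps of the kind a propargyl Claisen-type [3,3]-sigmatropic rearrangement to an allene: -24.9 kcal/mol, 38%; 333 steps of the kind a cheletropic loss of carbon monoxide from a cyclic ketone to a diene: +28.4 kcal/mol, 58%. A next step of this step's class has 2 points to allow for around the class's median: eight of ten or more of its steps keep within that.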